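`CC(=O)[C:2]1=[C:9](C)[N:1](C)[C:4](=[O:5])[C:8]1=[O:7]>>CC(=O)[C:2](/[C:9](C)=[N:1]/C)=[C:8]=[O:7].[C-:4]#[O+:5]`

`C[C:9]1=[C:2](C(F)(F)F)[C:8](=[O:7])[C:4](=[O:5])[N:1]1C>>C/[C:9]([C:2](C(F)(F)F)=[C:8]=[O:7])=[N:1]\C.[C-:4]#[O+:5]`

One class holds both reactions shown: taken from left to right as drawn, either one is a loss of carbon monoxide from a pyrrole-2,3-dione to an imidoylketene.

The acetyl member and the trifluoromethyl member share one ring on the left-hand side: five atoms, N1, C4, C8, C2 and C9 in that order, closed by the bond from C9 back to N1, with O5 doubly bonded to C4, O7 doubly bonded to C8, and a double bond between C2 and C9. On the right-hand side of each stand two molecules, an open chain and carbon monoxide. N1-C4 breaks and C4-C8 breaks, so the ring is gone and C4 stands with O5 alone. Of the bonds that remain, C2-C9 drops to a single bond, N1-C9 rises to a double bond and C8-C2 rises to a double bond, which gives the chain its ketene unit of C2, C8 and O7; C4-O5 is the triple bond of carbon monoxide. The one group that is changed is the substituent on C2: an acetyl group in the acetyl member, a trifluoromethyl group in the trifluoromethyl member. It sits directly on an atom whose bonds change, on both sides: on a ring atom next to C8 and C9 on the left, and on the end of the ketene unit, again next to C8 and C9, on the right.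

Only the level changes; the reaction energies stay electronic and in the gas phase; right-hand side less left-hand side, taken between the separate, relaxed molecules of the two sides: that is either member's reaction energy; lower means further towards the negative; at 1.0 kcal/mol or less apart, two reaction energies are too close to call; reactants and products keep the structures optimised at B3LYP-D3(BJ)/def2-SVP, at whichever level their energy is computed.

The acetyl member has a reaction energy of 40.9 kcal/mol at B3LYP/def2-SVP, the trifluoromethyl member one of 39.0 kcal/mol, so that the trifluoromethyl member lies 1.9 kcal/mol lower.

For the reaction energy at B3LYP-D3(BJ)/def2-SVP the calculation returns 45.1 kcal/mol for the acetyl member and 43.0 kcal/mol for the trifluoromethyl member: a difference of 2.1 kcal/mol, and the trifluoromethyl member lies lower.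

Run the trifluoromethyl member's reaction forwards and the acetyl member's backwards, on paper: the energy of that exchange is the trifluoromethyl member's reaction energy less the acetyl member's.

As the level changes, the acetyl member's reaction energy shifts by +4.2 kcal/mol, the trifluoromethyl member's by +4.0 kcal/mol; the difference reads -1.9 kcal/mol at B3LYP/def2-SVP and -2.1 kcal/mol at B3LYP-D3(BJ)/def2-SVP and so changes by 0.2 kcal/mol.

Within the class (202 counted pairs from 139 reactions), the median shift of a reaction energy is 3.9 kcal/mol in size, the median change of a difference 0.1 kcal/mol; eight in ten differences change by 0.3 kcal/mol or less; of 155 pairs with a lower member at B3LYP/def2-SVP, that member is still the lower at B3LYP-D3(BJ)/def2-SVP in 148, the other one in none, and the call is too close in 7; this pair was itself counted.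

Given a further pair from this class, no correction is applied: the difference at B3LYP/def2-SVP is taken over at B3LYP-D3(BJ)/def2-SVP, and eight times out of ten that misses by 0.3 kcal/mol or less; the ranking is kept in 148 of 155 ranked pairs; single reaction energies are shifted at least twice as much, 3.9 kcal/mol against 0.1 kcal/mol in the median; the accuracy of either level is not what these counts test.

In this pair the difference changes by 0.2 kcal/mol, within the rule's 0.3 kcal/mol; and the trifluoromethyl member keeps the lower reaction energy from B3LYP/def2-SVP to B3LYP-D3(BJ)/def2-SVP.

How often such an estimate holds was counted on some computed cases of the class; for further cases it may hold less often.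

On the same geometries the more reliable ωB97M-V/def2-TZVP gives reaction energies of +34.0 kcal/mol for the acetyl member and +32.6 kcal/mol for the trifluoromethyl member.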